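At the reactant end of the path, before any bond has started to change, the tetrazole ring is intact and both of its substituents are in place: `Cc1ccc(-[n:8]2[n:6][n:1][c:3](-c3ccccc3)[n:4]2)cc1>>Cc1ccc([N-:8][N+:4]#[C:3]c2ccccc2)cc1.[N:6]#[N:1]`. The step drawn here, read from left to right, is a loss of dinitrogen from a 2,5-disubstituted tetrazole to a nitrile imine. The left-hand side is one molecule, `Cc1ccc(-[n:8]2[n:6][n:1][c:3](-c3ccccc3)[n:4]2)cc1`, and its ring has five members, four nitrogen atoms and one carbon atom. Going round the ring from the substituted nitrogen, the labels run N8, N6, N1, C3, N4, and N4 is bonded back to N8. N8 bears a tolyl group, a phenyl ring with a methyl group para to N8. C3, the sole ring carbon, bears an unsubstituted phenyl group. N6, N1 and N4 carry no substituent. N4 alone lies between the two substituted atoms on one side of the ring, N6 and N1 on the other.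

The right-hand side holds two molecules. One is dinitrogen, `[N:6]#[N:1]`, made up of N6 and N1. The other is the nitrile imine `Cc1ccc([N-:8][N+:4]#[C:3]c2ccccc2)cc1`, made up of the remaining three ring atoms in the chain N8, N4, C3, with the tolyl group still on N8 and the phenyl group still on C3. Two ring bonds must break for this to happen: C3-N1 breaks and N8-N6 breaks. Each of them ends at a substituted atom, C3-N1 at the carbon with the phenyl group, N8-N6 at the nitrogen with the tolyl group. No bond forms between atoms that are apart in the reactant. N6-N1, a ring bond on the left, is the triple bond of dinitrogen on the right. C3-N4, also a ring bond on the left, is drawn as a triple bond in the nitrile imine. N4 carries a formal positive charge there and N8 a formal negative charge, while the reactant as drawn has no formal charges. N8 and N4 remain neighbours on both sides of the reaction.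

Energies are electronic, at B3LYP-D3(BJ)/def2-SVP in the gas phase, counted from the minimum at the reactant end of the path; how far a bond has come means the share made of its change in Wiberg bond order between the path's two ends. The barrier comes to 39.0 kcal/mol, the reaction energy to +19.0 kcal/mol. The saddle point in numbers: C3-N1 1.79 Å (bond order 0.52) and N8-N6 2.22 Å (bond order 0.28). On the mean the two breaking bonds have come 69% of their way at the saddle point; the 74 steps of its class computed alike show a median of 68%, eight of ten between 67% and 71%: this step lies inside that span. Up to a reaction energy of +20.4 kcal/mol, their median, these steps make up the less uphill half, with saddle points at a median of 68%; the other half at 69%: within a point of each other: in this class the two halves do not part; this step is of the less uphill half. Three classes, computed alike and ordered by their median reaction energies, each with that median and, behind it, the median of how far the bonds have come at its saddle points: 123 steps of the kind a 1,3-dipolar cycloaddition of an azomethine ylide to an alkyne: -67.2 kcal/mol, 21%; 43 steps of the kind a retro-Diels-Alder loss of an alkene from a bicyclooctadiene to an arene: -10.3 kcal/mol, 50%; this step's own class, 74 steps: +20.4 kcal/mol, 68%. In this step's class the bonds have come within 3 points of the class's median in eight of ten or more of the steps: so much to allow for on a next step of the class.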